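The bonds to be made and broken stand in the drawn reaction `CC(C)(C)/[C:4]([CH:1]=[CH2:2])=[CH:7]/[C:3](C)=[C:8]=O>>CC(C)(C)[C:4]1=[CH:1][CH2:2][C:8](=O)[C:3](C)=[CH:7]1`. As drawn, from left to right, this step is a six-electron ring closure of a dienylketene to a cyclohexa-2,4-dienone. C8-C2 is the one bond that forms, and none breaks. The reactant is an open chain of six carbon atoms, with C2 at one end as a terminal methylene and C8 at the other as the ketene carbon, which carries the oxygen. C1 and C7 each bear one hydrogen, C4 bears a tert-butyl group and C3 a methyl group. The C7-C4 double bond is drawn with C1 and C3 on the same side. C1-C2, C7-C4 and C8-C3 each drop to a single bond, and C4-C1 and C3-C7 each rise to a double bond. The new ring holds six carbon atoms: C2 is now a ring methylene, and C8, bonded to it, is a ring ketone carbon. Barriers from the reactant at its lowest located minimum, in electronic energy, in the gas phase, on geometries optimised at B3LYP-D3(BJ)/def2-SVP. This step's barrier reads 6.4 kcal/mol at B3LYP-D3(BJ)/def2-SVP and 7.4 kcal/mol at B3LYP-D3(BJ)/def2-TZVP, a move by +1.0 kcal/mol. The class's own record, 115 steps computed alike: a median move of +1.3 kcal/mol, eight of ten from +0.9 kcal/mol to +1.8 kcal/mol: this step lies inside that span. For a next step of this class computed alike, add the class's median to its barrier at B3LYP-D3(BJ)/def2-SVP and allow 0.5 kcal/mol either way for the barrier at B3LYP-D3(BJ)/def2-TZVP: it held in eight of ten or more of these steps. With nothing added this step's barriers at B3LYP-D3(BJ)/def2-SVP and at B3LYP-D3(BJ)/def2-TZVP lie 1.0 kcal/mol apart; adding the median gives 7.7 kcal/mol and leaves 0.3 kcal/mol: within the allowance. The 115 steps counted include this step.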